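Which bonds change in `COC(=O)[C:10]1=[C:9](OC(C)(C)C)[O:7][C:2](=[O:1])[C:3]1=[O:4]>>COC(=O)[C:10]([C:9](OC(C)(C)C)=[O:7])=[C:3]=[O:4].[C-:2]#[O+:1]`, and what is the barrier of this step? As drawn, from left to right, this step is a loss of carbon monoxide from a furan-2,3-dione to an alpha-oxoketene.

Two bonds have to be broken, O7-C2 and C2-C3, and no new pair of atoms becomes bonded. Both of these bonds end at C2, the carbon that carries O1. The other drawn changes are changes of order between atoms that are already joined: O7-C9 rises to a double bond, C3-C10 rises to a double bond, C10-C9 drops to a single bond, and C2-O1 rises to a triple bond.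

The reactant is `COC(=O)[C:10]1=[C:9](OC(C)(C)C)[O:7][C:2](=[O:1])[C:3]1=[O:4]`. Its five-membered ring runs from C10 to C9, O7, C2 and C3 and back to C10, with one ring oxygen, O7, and four ring carbons. C10 and C9 share the double bond of the ring. C9 carries a tert-butoxy group and is bonded to O7, while C10 carries a methyl ester group and is bonded to C3. C2 and C3 are neighbouring carbonyl carbons: C2 bears O1 and C3 bears O4, each by a drawn double bond, and neither carries any further group. No ring atom bears a hydrogen.

The products are carbon monoxide, `[C-:2]#[O+:1]`, which consists of C2 and O1, and the open-chain `COC(=O)[C:10](=[C:3]=[O:4])[C:9](=[O:7])OC(C)(C)C`. The ring is gone. C10 now bears the methyl ester group, the new tert-butyl ester carbonyl at C9 and a double bond to C3, and C3 is the ketene carbon that holds O4.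

Both barriers are electronic energies in the gas phase, counted from the reactant at its lowest located minimum, on geometries from B3LYP-D3(BJ)/def2-SVP. The barrier of this step: 21.1 kcal/mol at B3LYP-D3(BJ)/def2-SVP; 18.6 kcal/mol at B3LYP-D3(BJ)/def2-TZVP; the move, -2.5 kcal/mol. That move has a median of -3.4 kcal/mol in its class (219 steps computed alike) and runs from -4.3 kcal/mol to -2.9 kcal/mol in eight of ten: this step lies over the upper end of that span. What to allow for on a next step of this class computed alike: 0.9 kcal/mol around the barrier at B3LYP-D3(BJ)/def2-SVP with the class's median added, as in eight of ten or more of these steps. For this step the sum is 17.7 kcal/mol and the barrier at B3LYP-D3(BJ)/def2-TZVP 18.6 kcal/mol: 0.9 kcal/mol apart, within the allowance.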